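The bonds to be made and broken are read from the drawing `CC(C)O[C:6](/[CH:7]=[CH:2]\[CH:8]=[CH:9]\C)=[C:4]=O>>CC(C)O[C:6]1=[CH:7][CH:2]=[CH:8][C@H:9](C)[C:4]1=O`: C4-C9 forms, and no bond breaks outright. The step drawn here, read from left to right, is a six-electron ring closure of a dienylketene to a cyclohexa-2,4-dienone. On the left stands `C/[CH:9]=[CH:8]/[CH:2]=[CH:7]\[C:6](=[C:4]=O)OC(C)C`, an open chain that carries a ketene unit at one end, with C4 as its central carbon, and a methyl-bearing carbon, C9, at the other. In that chain C7-C2 is drawn as a cis double bond and C8-C9 as a trans double bond. On the right stands `CC(C)O[C:6]1=[CH:7][CH:2]=[CH:8][C@H:9](C)[C:4]1=O`, a six-membered ring holding a ketone. The new bond C4-C9 joins the two ends of the chain and closes that ring. The double bonds are redrawn along the way. C4-C6 drops to a single bond, which leaves C4 as the ketone carbon. C7-C2 drops to a single bond, and C8-C9 drops to a single bond as well. C6-C7 rises to a double bond, and C2-C8 rises to a double bond. The isopropoxy group sits on C6, and the product carries it on a ring double bond. The methyl group sits on C9, a doubly bonded chain carbon on the left and a stereocentre on the right, drawn as one enantiomer. In this class one molecule becomes another; a reaction energy here is the product side's energy less the reactant side's, taken between the reactant and the product, each at its lowest located minimum; the geometries, the harmonic frequencies and the energies all come from one level, B3LYP-D3(BJ)/def2-SVP in the gas phase. This step has an electronic reaction energy of -33.7 kcal/mol; with zero-point energy it stands at -31.8 kcal/mol: a correction of +1.9 kcal/mol. Every vibration keeps some energy even at absolute zero, its zero-point energy; no molecule is gained or lost here, so the correction reflects stiffer or softer vibrations, not more or fewer of them. Taking every class together, over 14,077 computed steps in which one molecule becomes another, none larger than 26 non-hydrogen atoms, the middle one of the corrections is 0.0 kcal/mol; four in five stay between -0.9 kcal/mol and +1.8 kcal/mol; where no class is known, nothing is added to the electronic reaction energy; keep a margin of 1.8 kcal/mol. The 127 steps counted for this class have their median correction at +1.8 kcal/mol, and four in five of the corrections lie between +1.6 kcal/mol and +2.3 kcal/mol; this step lies inside that range. The class's rule gives a further step's reaction energy with zero-point energy as its electronic reaction energy plus 1.8 kcal/mol, give or take 0.5 kcal/mol (how far that range reaches from its median); such a margin covers the correction alone and says nothing of how accurate either reaction energy is. This step by the coarser rule: -33.7 kcal/mol unchanged, against -31.8 kcal/mol from the calculation, a gap of 1.9 kcal/mol, outside that rule's margin of 1.8 kcal/mol. With the class known, -33.7 kcal/mol plus 1.8 kcal/mol comes to -31.9 kcal/mol, which leaves 0.1 kcal/mol to the computed -31.8 kcal/mol, inside the class's margin of 0.5 kcal/mol; on this step the class's rule is the closer of the two.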